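In `CC(C)[S@@:6]([S:4][CH2:3]C)=[O:2]>>C[CH:3]=[S:4].CC(C)[S:6][OH:2]`, S6 carries the oxygen O2 and an isopropyl group, and S4 links S6 to C3. C3 carries a methyl group and the hydrogen H3, and on the right-hand side the former H3 stands on O2. As drawn, from left to right, this step is a syn elimination of a thiosulfinate over five centres, giving a thiocarbonyl compound and a sulfenic acid.

Which bonds change? H3-O2 forms, while H3-C3 and S4-S6 break. C3-S4 rises to a double bond, and S6-O2 drops to a single bond. At the saddle point the reacting atoms form a ring of five atoms: H3, C3, S4, S6 and O2.

Where do the structures of the path come from? The saddle point and the minima on both sides were optimised at B3LYP-D3(BJ)/def2-SVP, and every other level below is a single point on those structures. The level is B3LYP-D3(BJ)/def2-SVP in the gas phase, the energies are given in electronic energy and a barrier is counted from the reactant at its lowest located minimum, unless something else is named.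

Two questions are open. How high is the barrier at the level of the optimisation, and how far does the number differ at each of the other levels? For the first, the calculation gives a barrier of 17.7 kcal/mol at B3LYP-D3(BJ)/def2-SVP in the gas phase, in electronic energy, above the reactant at its lowest located minimum. Between the two sides of the step stands a 17.1 kcal/mol reaction energy at B3LYP-D3(BJ)/def2-SVP in the gas phase, in electronic energy, between the separate, relaxed molecules of the two sides.

The other levels come one functional after another, one basis set after another. What comes out at M06-2X/6-311+G(d,p)? The step has a barrier of 21.0 kcal/mol at M06-2X/6-311+G(d,p)//B3LYP-D3(BJ)/def2-SVP in the gas phase, in electronic energy, above the reactant at its lowest located minimum. With B3LYP-D3(BJ)/def2-SVP as the reference, M06-2X/6-311+G(d,p)//B3LYP-D3(BJ)/def2-SVP gives a barrier, counted from the reactant at its lowest located minimum, that is 3.3 kcal/mol higher, in electronic energy in the gas phase. The two sides of the step come out with a 10.6 kcal/mol reaction energy at M06-2X/6-311+G(d,p)//B3LYP-D3(BJ)/def2-SVP in the gas phase, in electronic energy, between the separate, relaxed molecules of the two sides.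

And with the other basis set, at M06-2X/def2-TZVP? Here the saddle point stands at a barrier of 25.7 kcal/mol at M06-2X/def2-TZVP//B3LYP-D3(BJ)/def2-SVP in the gas phase, in electronic energy, above the reactant at its lowest located minimum. With B3LYP-D3(BJ)/def2-SVP as the reference, M06-2X/def2-TZVP//B3LYP-D3(BJ)/def2-SVP gives a barrier, counted from the reactant at its lowest located minimum, that is 8.0 kcal/mol higher, in electronic energy in the gas phase. For the step as a whole there is a 19.2 kcal/mol reaction energy at M06-2X/def2-TZVP//B3LYP-D3(BJ)/def2-SVP in the gas phase, in electronic energy, between the separate, relaxed molecules of the two sides.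

What does ωB97X-D/6-311+G(d,p) give? The step now shows a barrier of 22.7 kcal/mol at ωB97X-D/6-311+G(d,p)//B3LYP-D3(BJ)/def2-SVP in the gas phase, in electronic energy, above the reactant at its lowest located minimum. With B3LYP-D3(BJ)/def2-SVP as the reference, ωB97X-D/6-311+G(d,p)//B3LYP-D3(BJ)/def2-SVP gives a barrier, counted from the reactant at its lowest located minimum, that is 5.0 kcal/mol higher, in electronic energy in the gas phase. Its companion for the two sides is an 11.4 kcal/mol reaction energy at ωB97X-D/6-311+G(d,p)//B3LYP-D3(BJ)/def2-SVP in the gas phase, in electronic energy, between the separate, relaxed molecules of the two sides.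

How do the numbers stand at ωB97X-D/def2-TZVP? This saddle point has a barrier of 27.7 kcal/mol at ωB97X-D/def2-TZVP//B3LYP-D3(BJ)/def2-SVP in the gas phase, in electronic energy, above the reactant at its lowest located minimum. With B3LYP-D3(BJ)/def2-SVP as the reference, ωB97X-D/def2-TZVP//B3LYP-D3(BJ)/def2-SVP gives a barrier, counted from the reactant at its lowest located minimum, that is 10.0 kcal/mol higher, in electronic energy in the gas phase. The step as a whole carries a 20.9 kcal/mol reaction energy at ωB97X-D/def2-TZVP//B3LYP-D3(BJ)/def2-SVP in the gas phase, in electronic energy, between the separate, relaxed molecules of the two sides.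

One level remains, PBE0-D3(BJ)/def2-TZVP. What does it give for the same two quantities? The saddle point comes out with a barrier of 24.5 kcal/mol at PBE0-D3(BJ)/def2-TZVP//B3LYP-D3(BJ)/def2-SVP in the gas phase, in electronic energy, above the reactant at its lowest located minimum. Across the step stands a 26.6 kcal/mol reaction energy at PBE0-D3(BJ)/def2-TZVP//B3LYP-D3(BJ)/def2-SVP in the gas phase, in electronic energy, between the separate, relaxed molecules of the two sides. With B3LYP-D3(BJ)/def2-SVP as the reference, PBE0-D3(BJ)/def2-TZVP//B3LYP-D3(BJ)/def2-SVP gives a barrier, counted from the reactant at its lowest located minimum, that is 6.8 kcal/mol higher, in electronic energy in the gas phase.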